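Question: for the loss of ethane from `CC[C@H]1O[C@H]2C[C@H]21`, how does the computed barrier depend on the level at which the energy is evaluated?

Answer. Read off the labelled reaction `C[CH2:4][C@@H:7]1[C@@H]2C[C@@H]2[O:9]1>>C1[C@@H]2[C@H]1[O+:9]=[C-:7]2.C[CH3:4]`, one bond has to be made and two have to be broken. C4-H7 forms, C7-H7 breaks and C4-C7 breaks. In the reactant, C7 is a ring carbon that carries H7, the ethyl group through C4, and the ring oxygen O9. H7 passes from C7 to C4, and the ethyl group leaves with it as ethane, `C[CH3:4]`. The bicyclic skeleton stays behind as `[C-:7]1=[O+:9][C@H]2C[C@@H]12`, in which C7 is drawn with a formal negative charge and O9 with a formal positive charge. C7-O9 rises to a double bond in the drawn product. At the saddle point, three of the four named atoms form a ring, namely C4, C7 and H7, and the changing bond to O9 lies outside that ring.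

The saddle point and the minima on both sides of it were optimised at B3LYP-D3(BJ)/def2-SVP; every other level enters as a single point on those structures. As for the convention of the energies, barriers are counted from the minimum at the reactant end of the path; unless something else is named they are given in electronic energy, in the gas phase, at B3LYP-D3(BJ)/def2-SVP.

Two things are open. What does the dispersion term do to this barrier? What does the change of level do to it?

On the dispersion term: at B3LYP-D3(BJ)/def2-SVP, in electronic energy, the D3(BJ) dispersion term moves the barrier, counted from the minimum at the reactant end of the path, by 0.1 kcal/mol, which counts as about the same. On the change of level: set against B3LYP-D3(BJ)/def2-SVP, ωB97M-V/def2-TZVP//B3LYP-D3(BJ)/def2-SVP raises the barrier, counted from the minimum at the reactant end of the path, by 5.2 kcal/mol, both in electronic energy in the gas phase.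

How high, then, are the barriers themselves? For this saddle point the calculation gives an 86.2 kcal/mol barrier in electronic energy above the minimum at the reactant end of the path at B3LYP-D3(BJ)/def2-SVP in the gas phase. Leaving out the dispersion term yields an 86.3 kcal/mol barrier in electronic energy above the minimum at the reactant end of the path at B3LYP/def2-SVP//B3LYP-D3(BJ)/def2-SVP in the gas phase. The remaining single point comes out as a 91.5 kcal/mol barrier in electronic energy above the minimum at the reactant end of the path at ωB97M-V/def2-TZVP//B3LYP-D3(BJ)/def2-SVP in the gas phase.

What does the step cost between its two end points? The geometry's own level puts it at a 68.3 kcal/mol reaction energy in electronic energy between the minima at the two ends of the path at B3LYP-D3(BJ)/def2-SVP in the gas phase. The second level in the same order has a 66.6 kcal/mol reaction energy in electronic energy between the minima at the two ends of the path at B3LYP/def2-SVP//B3LYP-D3(BJ)/def2-SVP in the gas phase. The third one arrives at a 64.8 kcal/mol reaction energy in electronic energy between the minima at the two ends of the path at ωB97M-V/def2-TZVP//B3LYP-D3(BJ)/def2-SVP in the gas phase.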